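Take the groups around the reacting atoms in `CC[C:9]([O:5][CH2:4][CH:1]=[CH2:8])=[S:3]>>CC[C:9](=[O:5])[S:3][CH2:8][CH:1]=[CH2:4]`. On the left, C9 carries an ethyl group, a double bond to S3 and a single bond to O5. O5 in turn carries the allyl chain, running through C4 and C1 to C8, with the double bond between C1 and C8. On the right, that chain hangs on S3 through C8, and C9 holds a double bond to O5. What has to change? S3-C8 forms and O5-C4 breaks. C9-O5 rises to a double bond, while S3-C9 drops to a single bond. In the chain, C4-C1 rises to a double bond and C1-C8 drops to a single bond.

As drawn, from left to right, this step is a concerted [3,3] rearrangement of an O-allylic thiono compound to the S-allylic thiolo compound. The calculation has the reacting atoms in a ring of six atoms at the transition state, in a chair. How high is that saddle point? Does the number stay the same from one kind of energy to the next? And where does the step end up?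

For everything that comes now, the level is ωB97M-V/def2-TZVP//B3LYP-D3(BJ)/def2-SVP in the gas phase and the energies are given in electronic energy, unless something else is named; a barrier is counted from the reactant at its lowest located minimum. Starting from the bare electronic energy, the step has a 35.1 kcal/mol barrier in electronic energy above the reactant at its lowest located minimum at ωB97M-V/def2-TZVP//B3LYP-D3(BJ)/def2-SVP in the gas phase.

Zero-point energy is the energy of vibration that a molecule keeps even in its lowest vibrational state. With that term included, you arrive at a 33.4 kcal/mol barrier in electronic energy with zero-point energy above the reactant at its lowest located minimum at ωB97M-V/def2-TZVP//B3LYP-D3(BJ)/def2-SVP in the gas phase. What do you get on moving to enthalpy? You get a 33.3 kcal/mol barrier in enthalpy above the reactant at its lowest located minimum at ωB97M-V/def2-TZVP//B3LYP-D3(BJ)/def2-SVP in the gas phase. And on moving to free energy? The step stands at a 33.6 kcal/mol barrier in free energy (harmonic, 1 atm) above the reactant at its lowest located minimum at ωB97M-V/def2-TZVP//B3LYP-D3(BJ)/def2-SVP in the gas phase. Now change the treatment of the low modes, and you find a 33.7 kcal/mol barrier in free energy (low modes after Grimme, 1 atm) above the reactant at its lowest located minimum at ωB97M-V/def2-TZVP//B3LYP-D3(BJ)/def2-SVP in the gas phase.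

One setting remains, the standard state. With the harmonic modes, the calculation has a 33.6 kcal/mol barrier in free energy (harmonic, 1 M) above the reactant at its lowest located minimum at ωB97M-V/def2-TZVP//B3LYP-D3(BJ)/def2-SVP in the gas phase. With the low modes treated as before, it has a 33.7 kcal/mol barrier in free energy (low modes after Grimme, 1 M) above the reactant at its lowest located minimum at ωB97M-V/def2-TZVP//B3LYP-D3(BJ)/def2-SVP in the gas phase.

So where does the step lead? The path shows a reaction energy of -13.5 kcal/mol in electronic energy between the minima at the two ends of the path at ωB97M-V/def2-TZVP//B3LYP-D3(BJ)/def2-SVP in the gas phase. The geometry level has a reaction energy of -12.4 kcal/mol in electronic energy between the minima at the two ends of the path at B3LYP-D3(BJ)/def2-SVP in the gas phase.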